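`O=[S:3]1(=O)[CH2:2][CH:10]=[CH:8][C:6](F)=[CH:1][CH2:5]1`

The bonds that have to break are C2-S3 and C5-S3, in this reaction: `O=[S:3]1(=O)[CH2:2][CH:10]=[CH:8][C:6](F)=[CH:1][CH2:5]1>>O=[S:3]=O.F/[C:6](=[CH:8]/[CH:10]=[CH2:2])[CH:1]=[CH2:5]`. The step drawn here, read from left to right, is a cheletropic loss of sulfur dioxide from a 2,7-dihydrothiepine 1,1-dioxide to a hexa-1,3,5-triene whose middle double bond is cis along the chain. The starting material is a seven-membered ring of six carbons and one sulfur, S3. S3 carries two oxygens and is bonded to two methylene carbons, C2 and C5, each with two hydrogens. From C2 the ring runs on through C10 and C8, which share a double bond, then through C6 and C1, which share another, and C1 is bonded to C5. C6 carries the fluorine, and C10, C8 and C1 carry one hydrogen each. With both carbon-sulfur bonds gone the ring is open, and S3 leaves with its two oxygens as sulfur dioxide. In the open chain C2-C10, C8-C6 and C1-C5 each rise to a double bond, while C10-C8 and C6-C1 each drop to a single bond. C2 and C5 are now methylene ends of the chain, and the fluorine-bearing C6 is a carbon of its middle double bond. In this class one molecule passes through the saddle point; level, geometries and harmonic frequencies: B3LYP-D3(BJ)/def2-SVP, gas phase; both barriers count from the reactant at its lowest located minimum. No vibration is ever at rest; what all of them keep at absolute zero is the zero-point energy, and its change enters the barrier. For this step the calculation gives 19.5 kcal/mol in electronic energy and 16.8 kcal/mol with zero-point energy: its correction is -2.7 kcal/mol. Over 109 counted steps of the class: a median correction of -2.7 kcal/mol, -3.0 kcal/mol to -2.5 kcal/mol for four in five; this step's correction lies inside that range. An estimate for a further step of the class: its electronic barrier with 2.7 kcal/mol taken off, give or take 0.3 kcal/mol; at least four counted steps in five bear that out. Checked on this step itself: 16.8 kcal/mol from the rule, 16.8 kcal/mol from the calculation, a distance of 0.0 kcal/mol, inside the margin. On the same geometries the more reliable ωB97M-V/def2-TZVP gives this step an electronic barrier of 36.4 kcal/mol.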